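`C/[N:4]=[N+:3](\C)[N-:8]C(=O)C(F)(F)F.c1csc([C:2]#[CH:5])c1>>C[N:4]1[N:3](C)[N:8](C(=O)C(F)(F)F)[C:2](c2cccs2)=[CH:5]1`

`C/[N:4]=[N+:3](\C)[N-:8]C(=O)C(F)(F)F.COC[C:2]#[CH:5]>>COC[C:2]1=[CH:5][N:4](C)[N:3](C)[N:8]1C(=O)C(F)(F)F`

The pair shown is made of two reactions of a single class: each time, from left to right as drawn, a 1,3-dipolar cycloaddition of an azimine to an alkyne.

Both the 2-thienyl member and the methoxymethyl member have the same azimine on the left-hand side. It is a chain of three nitrogens: N4 carries a methyl group and is double-bonded to N3, N3 carries a methyl group and a formal plus charge, and N8 carries a formal minus charge and a trifluoroacetyl group. Its partner in each member is a terminal alkyne, with C2 triple-bonded to C5 and a hydrogen on C5. On the right-hand side of each member stands one molecule, built around a five-membered ring of N4, N3, N8, C2 and C5. Two bonds form: N4-C5 and N8-C2. Neither member breaks a bond outright. N4-N3 drops to a single bond, the triple bond C5-C2 is a double bond in the ring, and the formal charges on N3 and N8 are gone. The one group that is changed stands on C2. In the 2-thienyl member it is a thiophene ring joined through its carbon next to sulfur; in the methoxymethyl member it is a methylene carrying a methoxy group. On both sides this group sits directly on an atom whose bonds change: on the alkyne carbon C2 at the left, and on the ring carbon C2, bonded to N8, at the right.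

What is compared throughout is the reaction energy at B3LYP-D3(BJ)/def2-SVP in the gas phase; right-hand side less left-hand side, taken between the separate, relaxed molecules of the two sides: that is either member's reaction energy; lower means more negative or less positive, and a lower member is named only where the two differ by more than 1.0 kcal/mol; the four numbers rest on the structures optimised at B3LYP-D3(BJ)/def2-SVP, on which the harmonic frequencies are computed at the same level; a molecule's zero-point-corrected energy takes in, beside the electronic energy, the energy that its harmonic vibrations keep at absolute zero. In electronic energy the reaction energy of the 2-thienyl member is -63.4 kcal/mol and that of the methoxymethyl member -66.7 kcal/mol; the two differ by 3.3 kcal/mol, with the methoxymethyl member the lower. In the zero-point-corrected energy, -59.4 kcal/mol is computed as the reaction energy of the 2-thienyl member, -62.6 kcal/mol as that of the methoxymethyl member; the methoxymethyl member's reaction energy is the lower of the two, by 3.2 kcal/mol. The difference, the methoxymethyl member's reaction energy less the 2-thienyl member's, is itself a reaction energy: that of a formal exchange, the methoxymethyl member's reaction run forwards and the 2-thienyl member's run backwards. The shifts from electronic energy to the zero-point-corrected energy are +4.0 kcal/mol (the 2-thienyl member) and +4.1 kcal/mol (the methoxymethyl member); the difference between the two changes by 0.1 kcal/mol, from -3.3 kcal/mol to -3.2 kcal/mol. In this class, where 590 pairs of 390 reactions are counted, the median shift of a reaction energy is 4.0 kcal/mol in size, the median change of a difference 0.2 kcal/mol; eight in ten differences change by 0.4 kcal/mol or less; 463 pairs can be ranked in electronic energy, and in the zero-point-corrected energy the ranking is unchanged in 447, reversed in none and lost, as too close, in 16; this pair is one of the pairs counted for the class. In the case of one more pair from this class, estimate the difference in the zero-point-corrected energy by the one in electronic energy; eight times out of ten the two lie within 0.4 kcal/mol; in 447 of the 463 ranked pairs the lower member stays the same; for a single reaction energy the median shift is 4.0 kcal/mol: at least twice a difference's 0.2 kcal/mol; what is measured is the change of the kind of energy, not the error of the harmonic treatment. Carried over unchanged, this pair's difference would be off by 0.1 kcal/mol, within the 0.4 kcal/mol allowed; in electronic energy as in the zero-point-corrected energy, the lower reaction energy belongs to the methoxymethyl member.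

How often such an estimate holds was counted on some computed cases of the class; for further cases it may hold less often.

The electronic reaction energies are better taken from ωB97M-V/def2-TZVP, which on the same geometries gives -60.4 kcal/mol for the 2-thienyl member and -63.3 kcal/mol for the methoxymethyl member.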